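`C[N:2]([C:3](C1CC1)=[O:1])[SiH:8](C)C>>C/[N:2]=[C:3](\C1CC1)[O:1][SiH:8](C)C`

`C[N:2]([CH:3]=[O:1])[SiH:8](C)C>>C/[N:2]=[CH:3]/[O:1][SiH:8](C)C`

As drawn, from left to right, either reaction is a 1,3-shift of a silyl group from nitrogen to oxygen.

The single change between the two structures stands on C3: the cyclopropyl member carries a cyclopropyl ring there, and the hydrogen member carries a hydrogen atom. In each reactant, C3 is the carbonyl carbon of an amide, double-bonded to O1 and single-bonded to N2. N2 bears a methyl group and the silicon atom Si8, and Si8 bears two methyl groups and one hydrogen atom. The hydrogen member is a formamide, and the cyclopropyl member is a cyclopropanecarboxamide. In both reactions the Si8-O1 bond forms and the Si8-N2 bond breaks. In the same step, the N2-C3 bond rises to a double bond and the C3-O1 bond drops to a single bond. The varied group is bonded directly to C3, the atom that links N2 and O1. C3 has no bond to Si8 in either structure, and so the group stands next to the two atoms that hold silicon at the two ends of the step. Each product is an imidate: C3 carries O1, N2 and the varied group, O1 carries the dimethylsilyl group, and N2 carries the methyl group.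

Every barrier below is an electronic energy in the gas phase; for either member a barrier is the height above the reactant at its lowest located minimum; which barrier is the lower is said only for gaps over 1.0 kcal/mol; each structure is the one optimised at B3LYP-D3(BJ)/def2-SVP, whatever the level of its energy. At B3LYP-D3(BJ)/def2-SVP one finds a barrier of 15.0 kcal/mol for the cyclopropyl member and of 20.0 kcal/mol for the hydrogen member: the cyclopropyl member has the lower barrier, by 5.0 kcal/mol. The barriers at ωB97M-V/def2-TZVP are 13.3 kcal/mol for the cyclopropyl member and 17.6 kcal/mol for the hydrogen member; between the two lies a gap of 4.3 kcal/mol, the cyclopropyl member being the lower. Between B3LYP-D3(BJ)/def2-SVP and ωB97M-V/def2-TZVP the two barriers move by -1.7 kcal/mol (the cyclopropyl member) and -2.4 kcal/mol (the hydrogen member); taken as the hydrogen member's barrier less the cyclopropyl member's, the gap is +5.0 kcal/mol at B3LYP-D3(BJ)/def2-SVP and +4.3 kcal/mol at ωB97M-V/def2-TZVP, a move of 0.7 kcal/mol. Across 244 counted pairs of 171 reactions in this class, by size, the median move is 2.1 kcal/mol for a barrier and 0.4 kcal/mol for a gap, and eight gaps of ten move by 0.8 kcal/mol or less; counted over the 162 pairs whose gap is called at B3LYP-D3(BJ)/def2-SVP: the same order at ωB97M-V/def2-TZVP in 134, the other order in none, too close to call in 28; the count takes in this pair too. With a further pair of the class in view, carry the gap over from B3LYP-D3(BJ)/def2-SVP to ωB97M-V/def2-TZVP unchanged and allow 0.8 kcal/mol, which covers eight cases of ten; a barrier by itself moves by 2.1 kcal/mol in the median, at least twice as far as a gap (0.4 kcal/mol); the 0.8 kcal/mol comes from the spread of the gaps' moves and says nothing of the error of either level. For this pair the gap's move is 0.7 kcal/mol: within the 0.8 kcal/mol that covers eight cases of ten; the cyclopropyl member has the lower barrier at B3LYP-D3(BJ)/def2-SVP and at ωB97M-V/def2-TZVP alike: the order holds.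

How often such an estimate holds was counted on some computed cases of the class; for further cases it may hold less often.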